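How high is the barrier of this step, and which of its numbers should I quote?

Let us begin with what is drawn: `C1CC[CH:5]=[N+:3]([O-:6])C1.CC[C:9]#[C:1]C>>CC[C:9]1=[C:1](C)[O:6][N:3]2CCCC[C@@H:5]21`. On the left, C5 carries one hydrogen and sits in a six-membered ring with N3. N3 bears O6, with a formal positive charge on N3 and a formal negative charge on O6. In the alkyne, C1 carries a methyl group and C9 an ethyl group. Two bonds form, C5-C9 and O6-C1, and they close a new ring of five atoms. C5-N3 drops to a single bond, and the triple bond between C9 and C1 appears as a double bond in the product.

The step drawn here, read from left to right, is a 1,3-dipolar cycloaddition of a nitrone to an alkyne.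

Here is what a forecaster made of these structures with no calculation in hand. The forecaster reasoned that a ring carbon bearing a hydrogen would leave the nitrone fairly reactive. It reasoned that the alkyl groups on the alkyne would offer no conjugation. The forecaster concluded that the frontier orbital match would be mediocre. It expected the barrier to be set mainly by distortion of the linear alkyne toward a bent geometry. For the reaction energy, the forecaster reasoned that trading two pi bonds for two new single bonds would release energy. It expected part of this to be offset by the weak nitrogen-oxygen single bond in the product.

Your question has as many answers as there are kinds of energy, so let us fix the convention: unless something else is named, an energy here is an electronic energy at ωB97M-V/def2-TZVP on geometries from B3LYP-D3(BJ)/def2-SVP in the gas phase and a barrier is counted from the separated molecules. On that footing the step has an 11.6 kcal/mol barrier at ωB97M-V/def2-TZVP//B3LYP-D3(BJ)/def2-SVP in the gas phase, in electronic energy, above the separated molecules. The blind forecast of 19.0 kcal/mol for the barrier in electronic energy above the separated molecules at ωB97M-V/def2-TZVP//B3LYP-D3(BJ)/def2-SVP in the gas phase was 7.4 kcal/mol too high.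

Now we walk through the kinds of energy. Zero-point energy comes next, and the saddle point stands at a 12.9 kcal/mol barrier at ωB97M-V/def2-TZVP//B3LYP-D3(BJ)/def2-SVP in the gas phase, in electronic energy with zero-point energy, above the separated molecules. The enthalpy of activation is the heat content of the saddle point minus that of the separated reactants, with zero-point and thermal energy included in each. For this step the value is a 12.2 kcal/mol barrier at ωB97M-V/def2-TZVP//B3LYP-D3(BJ)/def2-SVP in the gas phase, in enthalpy, above the separated molecules. Free energy brings us to a 28.1 kcal/mol barrier at ωB97M-V/def2-TZVP//B3LYP-D3(BJ)/def2-SVP in the gas phase, in free energy (harmonic, 1 atm), above the separated molecules. Treating the low modes after Grimme gives a 27.4 kcal/mol barrier at ωB97M-V/def2-TZVP//B3LYP-D3(BJ)/def2-SVP in the gas phase, in free energy (low modes after Grimme, 1 atm), above the separated molecules. Changing the standard state leaves two further values, a 26.2 kcal/mol barrier at ωB97M-V/def2-TZVP//B3LYP-D3(BJ)/def2-SVP in the gas phase, in free energy (harmonic, 1 M), above the separated molecules and a 25.5 kcal/mol barrier at ωB97M-V/def2-TZVP//B3LYP-D3(BJ)/def2-SVP in the gas phase, in free energy (low modes after Grimme, 1 M), above the separated molecules.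

That leaves the place where the step leads. The path ends with a -37.0 kcal/mol reaction energy at B3LYP-D3(BJ)/def2-SVP in the gas phase, in electronic energy, between the minima at the two ends of the path. Its refined value is a -40.8 kcal/mol reaction energy at ωB97M-V/def2-TZVP//B3LYP-D3(BJ)/def2-SVP in the gas phase, in electronic energy, between the minima at the two ends of the path. The molecules themselves show a -47.5 kcal/mol reaction energy at ωB97M-V/def2-TZVP//B3LYP-D3(BJ)/def2-SVP in the gas phase, in electronic energy, between the separate, relaxed molecules of the two sides. The blind forecast of -35.0 kcal/mol for the reaction energy in electronic energy between the separate, relaxed molecules of the two sides at ωB97M-V/def2-TZVP//B3LYP-D3(BJ)/def2-SVP in the gas phase was 12.5 kcal/mol too high.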